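Let us put the step on the board: `C(=O)(NO)c1[c:1]c(c(cc1)Cl)N(C[CH:5]=[CH2:9])C(c1cccc2ccsc21)=O>>c1([c:1]2[CH2:9][CH:5]CN(c2c(Cl)cc1)C(c1cccc2c1scc2)=O)C(=O)NO`. We begin with the groups around the reacting atoms. C1 is the ring carbon that carries the radical, and one of its ring neighbours bears the hydroxamic acid group. Its other ring neighbour bears the amide nitrogen, and the next ring carbon along bears the chlorine. The nitrogen holds the thiophene-fused aroyl group and the allyl group, whose double bond is C9-C5, with C9 as the methylene end. One bond forms, C9-C1, and C9-C5 drops to a single bond. In the product C5 carries the radical. Read left to right, the step is a six-membered ring closure by an aryl radical onto an allyl group.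

From the structures one would expect a very reactive aryl radical to add to a terminal alkene carbon with a small intrinsic barrier. The forecaster reasoned that a carbon-carbon sigma bond replacing a pi bond should give an early transition state with a long forming bond. The short tether would have to bend for C9 to reach the radical's orbital, and that should add some cost. The forecaster assumed that freezing the allyl rotors would add to the free energy barrier.

Now the new bond: the optimised transition state has C9-C1 at 2.40 Å in the transition state. The guess of 2.32 Å for C9-C1 proved 0.08 Å too short. For the alkene bond we set three pictures side by side: C9-C5 measuring 1.32 Å at the path's start, C9-C5 measuring 1.34 Å at the saddle and C9-C5 measuring 1.49 Å at the end of the path. Beside them stands C9-C1 measuring 1.51 Å at the product end of the path.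

How high is the climb? The neural network potential OrbMol v2 produced both geometries and energies. Barriers count from the minimum on the reactant side, as gas-phase free energy (Grimme's treatment of low modes, at 298 K and 1 atm). The calculation arrives at a barrier that comes to 4.5 kcal/mol. The blind guess of 9.5 kcal/mol for the barrier lay 5.0 kcal/mol too high. Between the two sides of the step stands a -36.7 kcal/mol reaction energy between the path's two minima. One starting conformer lies behind the barrier. The potential approximates ωB97M-V with def2-TZVPD.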